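`CC[C:3]#[N+:6][CH2-:4].CS[C:5]#[C:1]C>>CC[C:3]1=[N:6][CH2:4][C:1](C)=[C:5]1SC`

`CC[C:3]#[N+:6][CH2-:4].C[C:1]#[C:5]C(F)(F)F>>CC[C:3]1=[N:6][CH2:4][C:1](C)=[C:5]1C(F)(F)F`

The pair shown is made of two reactions of a single class: each time, from left to right as drawn, a 1,3-dipolar cycloaddition of a nitrile ylide to an alkyne.

The methylthio member and the trifluoromethyl member start from one and the same nitrile ylide, with an ethyl group on C3, a methylene end at C4, a formal plus on N6 and a formal minus on C4. Each alkyne partner has a methyl group on C1. The left-hand side of each reaction is two separate molecules, the ylide and an alkyne. The right-hand side is one molecule with a five-membered ring that holds one nitrogen, and it has no formal charges. Going round that ring, you meet C3, N6, C4, C1 and C5. Two bonds form, C3-C5 and C4-C1, each joining a ylide carbon to an alkyne carbon, and no link between two atoms is gone. C5-C1 is triple on the left-hand side and double on the right-hand side, and the ylide's carbon-nitrogen triple bond is a double bond in the ring. The one group that is changed stands on C5: the methylthio member has sulfur bonded there, and the trifluoromethyl member has the carbon of its trifluoromethyl group. On both sides the group sits directly on an atom whose bonds change, an alkyne carbon on the left-hand side and a ring carbon on the right-hand side.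

Lower means further towards the negative; at 1.0 kcal/mol or less apart, two reaction energies are too close to call; structures are not part of the comparison: reactants and products are the gas-phase ones in both media; either member's reaction energy is a difference between the separate, relaxed molecules of the two sides: right-hand side less left-hand side; the reaction energies compared are electronic ones, from the single level B3LYP-D3(BJ)/def2-SVP.

In the gas phase the reaction energy of the methylthio member is -93.1 kcal/mol and that of the trifluoromethyl member -97.2 kcal/mol, so that the trifluoromethyl member lies 4.1 kcal/mol lower.

In a conductor-like polarizable continuum model of toluene the methylthio member shows a reaction energy of -92.6 kcal/mol, the trifluoromethyl member one of -96.7 kcal/mol; the difference comes to 4.1 kcal/mol, and the lower value belongs to the trifluoromethyl member.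

On paper, the trifluoromethyl member's reaction forwards and the methylthio member's backwards add up to an exchange, whose energy is the trifluoromethyl member's reaction energy less the methylthio member's.

The shifts from the gas phase to the conductor-like model of toluene are +0.5 kcal/mol (the methylthio member) and +0.5 kcal/mol (the trifluoromethyl member); the difference is -4.1 kcal/mol both times: unchanged to the tenth.

Within the class (330 counted pairs from 305 reactions), signs aside, the median is 0.6 kcal/mol for a reaction energy's shift and 0.2 kcal/mol for a difference's change, and 0.3 kcal/mol bounds the change in eight pairs out of ten; a lower member is named in the gas phase in 193 pairs; in the conductor-like model of toluene that member stays lower in 183, gives way in none, and the call is too close in 10; this pair is one of the pairs counted for the class.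

If a pair is a new one of this class, the difference in the gas phase serves as the estimate in the conductor-like model of toluene, to within 0.3 kcal/mol eight times out of ten; in 183 of the 193 ranked pairs the lower member stays the same; for a single reaction energy the median shift is 0.6 kcal/mol: at least twice a difference's 0.2 kcal/mol; the accuracy of the continuum model is not what these counts test.

The rule holds exactly here: the difference is the same to the tenth at both settings; the trifluoromethyl member stays the lower member, in the gas phase and in the conductor-like model of toluene.

How often such an estimate holds was counted on some computed cases of the class; for further cases it may hold less often.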